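Start at the reactant end of the path and take nothing from the arrow on trust, only from the atoms as drawn: `N#C[C:2]#[N+:6][CH-:8][C:4](C(F)(F)F)=[CH2:9]>>N#C[C:2]1=[N:6][CH:8]=[C:4](C(F)(F)F)[CH2:9]1`. On the left, C2 carries the cyano group and is triply bonded to N6, which bears the formal positive charge. N6 is bonded to C8, a carbon with one hydrogen and the formal negative charge. C8 is bonded to C4, and C4 holds the trifluoromethyl group and a double bond to the methylene end C9. As drawn, from left to right, this step is a 1,5-electrocyclisation of a C-vinyl nitrile ylide. Each claim on a bond below will carry a number, and the bond orders are of Wiberg's kind, in the IAO basis.

Now check the drawing bond by bond. C2-C9 forms, and it is the one new bond; nothing is drawn as breaking. C4-C9 drops to a single bond. C8-C4 rises to a double bond. C2-N6 drops from a triple to a double bond. The new ring runs through C2, N6, C8, C4 and C9. The product as drawn holds a five-membered ring and carries no formal charges. The cyano group stays on C2, the trifluoromethyl group stays on C4, C8 keeps its one hydrogen and C9 keeps its two. That is all the drawing can vouch for; energies need a calculation, and a sceptic wants its terms stated. Energies are given in electronic energy at B3LYP-D3(BJ)/def2-SVP in the gas phase and a barrier is counted from the minimum at the reactant end of the path, unless something else is named. The path has a single stage.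

How far apart do C2 and C9 stand at the first point worth checking, and at what energy? In the calculation, at 3% of the stretch of the path in which the bonds change, the electronic energy at B3LYP-D3(BJ)/def2-SVP in the gas phase is 10.4 kcal/mol above the minimum at the reactant end of the path, with C2-C9 at 2.74 Å (bond order 0.13).

Where does the transition state lie on the way to C2-C9? In the computed path, the transition state comes at 31% of the stretch of the path in which the bonds change. How far has the bond change come at that transition state? Judged by how far the bond change has come at the transition state, 24% (under 40% early, over 60% late), the transition state is early; the per cent of the stretch says where it lies on the way, which is another measure. How high does that transition state stand? The climb comes out as a 13.7 kcal/mol barrier in electronic energy above the minimum at the reactant end of the path at B3LYP-D3(BJ)/def2-SVP in the gas phase. Beside it stands an 11.5 kcal/mol barrier in electronic energy above the minimum at the reactant end of the path at ωB97M-V/def2-TZVP//B3LYP-D3(BJ)/def2-SVP in the gas phase.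

What bond order does C2-C9 carry on the far side of the transition state? In the computed path, at 72% of the stretch of the path in which the bonds change, the electronic energy at B3LYP-D3(BJ)/def2-SVP in the gas phase is 5.0 kcal/mol below the minimum at the reactant end of the path, with C2-C9 at 1.95 Å (bond order 0.78). The path goes on beyond the point at 72% of that stretch: the energy there is still 35.9 kcal/mol above the minimum at the product end of the path. The calculation gives a reaction energy that comes to -40.9 kcal/mol in electronic energy between the minima at the two ends of the path at B3LYP-D3(BJ)/def2-SVP in the gas phase. On the same geometries the more reliable ωB97M-V/def2-TZVP gives this step a reaction energy of -50.4 kcal/mol.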